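Start with what sits on the atoms involved in `C[C:6]#[N+:4][CH-:2]/[C:8](C1CCC1)=[N:3]/C>>C[c:6]1[n:4][cH:2][c:8](C2CCC2)[n:3]1C`. C6 carries a methyl group and N3 carries another. C8, next to N3, carries the cyclobutyl ring. C2 has one hydrogen and the formal negative charge, and N4, which has no substituent of its own beyond its two chain neighbours, has the formal positive charge.

The step drawn here, read from left to right, is a ring closure of a C-imidoyl nitrile ylide to an imidazole.

The open chain runs C6, N4, C2, C8, N3, so joining its two ends closes a ring of five atoms. One new bond forms as drawn, C6-N3, and no bond breaks. The rest is a reshuffling along the chain: C6-N4 drops from triple to double, C8-N3 drops to a single bond, and C2-C8 rises to a double bond.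

Charges are IAO charges and bond orders are Wiberg bond orders in the IAO basis, at B3LYP-D3(BJ)/def2-SVP. Three questions are open from the drawing. How close are C6 and N3 at the transition state? How far has each of these bonds moved by then? Does charge pass between the two ends on the way in?

The optimised saddle point has a single imaginary frequency of 130i cm-1. Its geometry shows a C6-N3 distance of 2.64 Å at the transition state, and the product has a C6-N3 distance of 1.38 Å at the product end of the path. C6-N3 stands at 8% of its change in bond order at the transition state, with a bond order of 0.17 for C6-N3. For the bonds that shift along the chain, the calculation has a bond order of 1.15 for C2-C8, a bond order of 2.09 for C6-N4 and a bond order of 1.71 for C8-N3. The saddle point is early.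

Now the charges on the two ends. The nitrogen end appears as N3 with a charge of -0.33 e at the reactant end of the path and N3 with a charge of -0.34 e at the transition state. The carbon end appears as C6 with a charge of 0.03 e at the reactant end of the path and C6 with a charge of 0.08 e at the transition state.

That leaves the energy, and two questions for anyone planning to make this ring: how high is the climb, and where does the step end? Unless something else is named, an energy here is an electronic energy at ωB97M-V/def2-TZVP on geometries from B3LYP-D3(BJ)/def2-SVP in the gas phase, and a barrier is counted from the minimum at the reactant end of the path. The calculation puts the climb at a 0.9 kcal/mol barrier in electronic energy above the minimum at the reactant end of the path at ωB97M-V/def2-TZVP//B3LYP-D3(BJ)/def2-SVP in the gas phase. The step ends with a reaction energy of -69.5 kcal/mol in electronic energy between the minima at the two ends of the path at ωB97M-V/def2-TZVP//B3LYP-D3(BJ)/def2-SVP in the gas phase.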